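In `c1coc([C:1](=[CH2:7])/[CH:10]=[CH:11]\[CH:6]=[CH:4]/[CH3:9])c1` the bond H9-C9 has to break, and a new bond to H9 has to form at another carbon of the same molecule. C1 carries the furan ring and the methylene end C7. From C1 a chain runs through C10, C11, C6 and C4 to the methyl carbon C9, and the drawing has double bonds at C1-C7, C11-C10 and C4-C6. Two carbons of this skeleton are on offer to the hydrogen: C7 and C10.

One path is `c1coc([C:1](=[CH2:7])/[CH:10]=[CH:11]\[CH:6]=[CH:4]/[CH3:9])c1>>c1coc(/[C:1]([CH3:7])=[CH:10]/[CH:11]=[CH:6]\[CH:4]=[CH2:9])c1`, the one-seven hydrogen shift to EZ-alkenes. Counting from C9 along C4, C6, C11, C10 and C1 to C7 gives seven atoms. H9-C9 breaks and H9-C7 forms. C9-C4 rises to a double bond, C4-C6 drops to a single bond, C6-C11 rises to a double bond, C11-C10 drops to a single bond, C10-C1 rises to a double bond, and C1-C7 drops to a single bond. C7 ends as a methyl carbon and C9 as a methylene end.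

The other path is `C=C(c1ccco1)/[CH:10]=[CH:11]\[CH:6]=[CH:4]/[CH3:9]>>C=C(c1ccco1)[CH2:10]/[CH:11]=[CH:6]\[CH:4]=[CH2:9]`, the one-five hydrogen shift to Z-alkene. Counting from C9 to C10 gives five atoms. H9-C9 breaks and H9-C10 forms. C9-C4 rises to a double bond, C4-C6 drops to a single bond, C6-C11 rises to a double bond, and C11-C10 drops to a single bond. The methylene end beside the furan ring stays as drawn, and C10 ends up carrying two hydrogens.

Both paths give up the same bond to the same hydrogen. They differ in the carbon that receives it and in the length of the stretch of chain that has to reorganise. What does the moving hydrogen look like at each saddle point? How high is each barrier? Where does each product lie against the reactant?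

Bond orders are Wiberg bond orders in the IAO basis, at B3LYP-D3(BJ)/def2-SVP. On the one-seven shift, the moving hydrogen shows 1.37 Å for H9-C7 and 1.36 Å for H9-C9 at the transition state of the one-seven hydrogen shift to EZ-alkenes path. Has one of these two bonds come further than the other? H9-C9 and H9-C7 are about equally far along at the transition state of the one-seven hydrogen shift to EZ-alkenes path. On the one-five shift, the moving hydrogen shows 1.46 Å for H9-C10 and 1.43 Å for H9-C9 at the transition state of the one-five hydrogen shift to Z-alkene path. And the same question there? H9-C9 and H9-C10 are about equally far along at the transition state of the one-five hydrogen shift to Z-alkene path. Where on its path does each saddle point stand? The transition state is central in both paths. Set side by side, the two paths are about the same in the mean share of their change in bond order that the two forming and breaking bonds have made and the synchronicity, all at the transition state.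

Now the heights. The setting, unless another is named: electronic energy, ωB97M-V/def2-TZVP//B3LYP-D3(BJ)/def2-SVP, the gas phase, with a barrier measured from the reactant at its lowest located minimum. Setting the two saddle points against each other, from the one-seven hydrogen shift to EZ-alkenes path to the one-five hydrogen shift to Z-alkene path the barrier in electronic energy above the reactant at its lowest located minimum at ωB97M-V/def2-TZVP//B3LYP-D3(BJ)/def2-SVP in the gas phase goes up by 15.9 kcal/mol, from 25.6 kcal/mol to 41.5 kcal/mol. With both barriers in hand, the one-seven hydrogen shift to EZ-alkenes path is favoured over the one-five hydrogen shift to Z-alkene path, of the paths computed. A second pair of barriers stands beside these: the barrier in electronic energy above the reactant at its lowest located minimum at B3LYP-D3(BJ)/def2-SVP in the gas phase on the one-seven hydrogen shift to EZ-alkenes path, 18.0 kcal/mol, is lower than that on the one-five hydrogen shift to Z-alkene path, 38.6 kcal/mol. And the two products? The reaction energy in electronic energy between the reactant and the product, each at its lowest located minimum at ωB97M-V/def2-TZVP//B3LYP-D3(BJ)/def2-SVP in the gas phase on the one-seven hydrogen shift to EZ-alkenes path, -3.8 kcal/mol, is lower than that on the one-five hydrogen shift to Z-alkene path, 1.7 kcal/mol.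

Back at the saddle points, the one bond that both paths break can be compared directly: H9-C9 at the transition state of the one-seven hydrogen shift to EZ-alkenes path, 1.36 Å, is shorter than that bond at the transition state of the one-five hydrogen shift to Z-alkene path, 1.43 Å. Does the H9-C9 distance at the transition state go along with the barrier here? In this pair the lower barrier in electronic energy above the reactant at its lowest located minimum at ωB97M-V/def2-TZVP//B3LYP-D3(BJ)/def2-SVP in the gas phase goes with the shorter H9-C9 distance at the transition state.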